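Look at what sits around the reacting atoms: a vinyl group and a methyl group share one carbon, and that carbon also bears the nitrogen of an isocyanate group, as you can read from `C=[CH:6][CH:3](C)[N:9]=[C:7]=O>>C=[CH:6][C:7](=O)/[N:9]=[CH:3]/C`. The steps classed with this one are steps that start from one molecule, taken from two public data sets and computed anew; they share one pattern of bonds with it: a carbon-carbon bond forms, a carbon-carbon bond breaks, a carbon-nitrogen single bond becomes a double bond and a carbon-nitrogen double bond becomes a single bond. Membership goes by the changing bonds and by which of them share an atom, not by what else the molecule bears; the largest member has 10 non-hydrogen atoms.

What, then, does each reacting atom carry in the reactant? C3 bears the methyl group, one hydrogen, C6 and N9. C6 is the inner carbon of the vinyl group, with one hydrogen and a methylene end. N9 is double-bonded to C7, and C7 is double-bonded to oxygen. Which bonds between these atoms change? C3-C6 breaks and C6-C7 forms. C3-N9 rises to a double bond, and N9-C7 drops to a single bond. How are the reacting atoms arranged at the saddle point? C3, C6, C7 and N9 form a ring of four atoms there.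

And what is new in the product? It is an imine with an acryloyl group on its nitrogen. C7 is now a carbonyl carbon that bears the vinyl group and N9, while C3 keeps its methyl group and its hydrogen and is double-bonded to N9.

The two barriers are taken from the minimum at the reactant end of the path; one level serves throughout, B3LYP-D3(BJ)/def2-SVP in the gas phase, for geometries and harmonic frequencies too; in this class one molecule passes through the saddle point. The zero-point energy is the vibrational energy left at absolute zero; the saddle point's share less the starting point's is added to the electronic barrier. This step has an electronic barrier of 78.0 kcal/mol; with zero-point energy it stands at 75.3 kcal/mol: a correction of -2.7 kcal/mol. Four in five of 139 counted steps of the class show a correction from -3.7 kcal/mol to -1.7 kcal/mol, median -2.6 kcal/mol; this step's correction lies inside that range. An estimate for a further step of the class: its electronic barrier with 2.6 kcal/mol taken off, give or take 1.1 kcal/mol; at least four counted steps in five bear that out. Here: 75.4 kcal/mol with the median correction, 75.3 kcal/mol by the calculation: 0.1 kcal/mol apart, inside the margin.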